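Which groups sit on or next to the reacting atoms? You can read them off the drawing: `N#C[C:9]([CH:1]=[CH2:4])=[CH2:6].C[C:2](c1ccccc1)=[S:5]>>C[C@@:2]1(c2ccccc2)[CH2:4][CH:1]=[C:9](C#N)[CH2:6][S:5]1`. As drawn, from left to right, this step is a hetero-Diels-Alder reaction of a diene with a thiocarbonyl compound. Start with the diene, `[CH2:4]=[CH:1][C:9](=[CH2:6])C#N`, whose four-carbon chain runs C6, C9, C1, C4. Look at its two ends, C6 and C4: each is a bare methylene end. And the inner carbons? C9 stands next to the reacting end C6 and carries the cyano group, while C1 stands next to the reacting end C4 and carries one hydrogen. Now turn to the thiocarbonyl compound, `C[C:2](=[S:5])c1ccccc1`. Its carbon C2 is double-bonded to the sulfur S5, and that same carbon carries a methyl group and a phenyl ring, so you find both groups directly on a reacting atom. What does S5 carry? Nothing beyond its bond to C2. Which bonds must change? Two bonds form: C4-C2 joins one end of the diene to the thiocarbonyl carbon, and C6-S5 joins the other end to the sulfur. C2-S5 drops to a single bond. C4-C1 drops to a single bond, and so does C9-C6. C1-C9 rises to a double bond. What is new in the product, `C[C@@:2]1(c2ccccc2)[CH2:4][CH:1]=[C:9](C#N)[CH2:6][S:5]1`? You now have a six-membered ring of five carbons and one sulfur, and C2 has become a stereocentre with four different neighbours. Geometries from B3LYP-D3(BJ)/def2-SVP; on them electronic energies in the gas phase, barriers from the separated molecules. From B3LYP-D3(BJ)/def2-SVP to ωB97M-V/def2-TZVP this step's barrier goes from 5.0 kcal/mol to 12.4 kcal/mol: by +7.4 kcal/mol. Computed alike, 148 steps of its class show a median move of +6.1 kcal/mol; between +3.9 kcal/mol and +7.2 kcal/mol fall eight of ten moves: this step lies over the upper end of that span. The ωB97M-V/def2-TZVP barrier of a next step computed alike is estimated from its B3LYP-D3(BJ)/def2-SVP barrier by adding the class's median, and 2.2 kcal/mol is the allowance: in the class itself that held for eight of ten or more of the steps. The bare distance between this step's two barriers is 7.4 kcal/mol; with the median added the sum reads 11.1 kcal/mol and misses by 1.3 kcal/mol: within the allowance; the allowance is the longer of the span's two sides from the median, so a step beyond the end nearer the median can still lie within the allowance. This step belongs to the 148 steps counted.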